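What a forecaster could see in this case was limited to the structures, the bonds that change, the level, the medium and the questions put. No number of the calculation was in view: the energy of the path, the distances at the saddle point and the bond orders all lay outside what it could consult.

The step, as drawn, is `O=[S@@:5]1[CH2:2][C:6](c2cccc(F)c2)=[CH:1][CH2:8][O:9]1>>O=[S:5]=[O:9].Fc1cccc([C:6](=[CH2:2])[CH:1]=[CH2:8])c1`. As drawn, from left to right, this step is a retro-hetero-Diels-Alder loss of sulfur dioxide from a sultine to a diene.

The ring of the reactant has six atoms: S5, C2, C6, C1, C8 and O9. S5 also carries a second oxygen outside the ring, and C6 carries a meta-fluorophenyl group. C6 and C1 are joined by the double bond of the ring. C2-S5 and C8-O9 break in the same step. On the product side of the drawing, C2-C6 rises to a double bond, C1-C8 rises to a double bond, C6-C1 drops to a single bond, and O9-S5 rises to a double bond.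

The forecaster reasoned that sulfur dioxide would leave as a very stable small molecule. It argued that six-electron delocalization should stabilize the transition state. The forecaster concluded that the ring opening should be facile.

The forecaster judged the carbon-sulfur bond to be long and weak. It thought the aryl group on C6 would help the cleavage of that bond through conjugation with the ring pi system. C2-S5 was expected to stretch considerably further from its resting length than C8-O9 from its own. The forecaster pictured the carbon-oxygen bond as shorter and stronger. Its breaking would draw mainly on the sulfur-oxygen pi bonding gained as sulfur dioxide took shape.

The forecaster reasoned that bond breaking would be advanced at the transition state. It thought that the diene and the sulfur dioxide would still be short of their final shapes. The forecaster concluded that the transition state should lie central between reactant and product.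

The calculation now takes up the path itself. The path has a single stage, and its saddle point has a single imaginary frequency of 372i cm-1. Of the stretching of the two breaking bonds in the imaginary mode, C2-S5 makes up 25%, and of the stretching of the two breaking bonds in the imaginary mode, C8-O9 makes up 75%.

Distances come first, starting at the sulfur end of the ring. The optimised structures have a C2-S5 distance of 1.90 Å at the reactant end of the path and a C2-S5 distance of 2.26 Å at the transition state. The forecast of 2.45 Å for C2-S5 was 0.19 Å too long. Across the ring, at the oxygen end, the structures have a C8-O9 distance of 1.45 Å at the reactant end of the path and a C8-O9 distance of 2.00 Å at the transition state. The forecast of 1.95 Å for C8-O9 was 0.05 Å too short, which counts as a hit. The guess that C2-S5 would stretch considerably further than C8-O9 does not hold: C8-O9 has stretched further from its resting length.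

Next comes the energy of the climb. Barriers are counted from the minimum at the reactant end of the path; unless something else is named they are given in electronic energy, in the gas phase, at ωB97M-V/def2-TZVP//B3LYP-D3(BJ)/def2-SVP. This step's numbers are for its exo transition state, which lies above the endo one. For this ring opening the calculation arrives at a barrier of 23.0 kcal/mol in electronic energy above the minimum at the reactant end of the path at ωB97M-V/def2-TZVP//B3LYP-D3(BJ)/def2-SVP in the gas phase. The blind forecast of 19.0 kcal/mol for the barrier in electronic energy above the minimum at the reactant end of the path at ωB97M-V/def2-TZVP//B3LYP-D3(BJ)/def2-SVP in the gas phase was 4.0 kcal/mol too low. The whole step carries a reaction energy in electronic energy between the minima at the two ends of the path at ωB97M-V/def2-TZVP//B3LYP-D3(BJ)/def2-SVP in the gas phase that comes to 5.6 kcal/mol.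

What remains is how far the electrons and the bonds have moved at the saddle point. For that question, by bond order is meant the Wiberg bond order in the IAO basis, by charge the IAO charge, at B3LYP-D3(BJ)/def2-SVP. At the two ring atoms of the departing fragment, the path opens with S5 with a charge of 1.24 e at the reactant end of the path and O9 with a charge of -0.56 e. The saddle point has S5 with a charge of 1.27 e at the transition state and O9 with a charge of -0.68 e.

The two breaking bonds stand there with a bond order of 0.43 for C2-S5 and a bond order of 0.37 for C8-O9. The carbon skeleton of the diene shows a bond order of 1.35 for C2-C6, a bond order of 1.44 for C1-C8 and a bond order of 1.38 for C6-C1. The link between sulfur and the ring oxygen has a bond order of 1.12 for O9-S5. On the scale of the whole path, C2-S5 stands at 50% of its change in bond order, and C8-O9 stands at 60% of its change in bond order. The two breaking bonds have made 55% of their change in bond order on average.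

Now the position of the saddle point along the path. The blind forecast that the transition state would be central holds: the transition state is central.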